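`C[C:7]1=[CH:5][C@@H:1](C2CC2)[O:3]1>>C[C:7](/[CH:5]=[CH:1]/C1CC1)=[O:3]`

`C[C:7]1=[CH:5][C@@H:1](c2ccncc2)[O:3]1>>C[C:7](/[CH:5]=[CH:1]/c1ccncc1)=[O:3]`

Read from left to right, both reactions drawn here are of one class: each is a four-electron ring opening of a 2H-oxete.

What stays the same in both reactions is the core: a four-membered ring of three carbons and one oxygen. Going round the ring, the atoms run O3, C1, C5, C7 and back to O3. C7 carries a methyl group and is double-bonded to C5, and C5 carries a hydrogen. C1 carries a hydrogen and the group that varies, and it is a stereocentre as drawn. In each reaction one bond breaks, O3-C1, and that opens the ring. No bond forms between atoms that were unconnected in the reactant. C7-C5 drops to a single bond, O3-C7 rises to a double bond, and C5-C1 rises to a double bond. The one change between the reactions is the group on C1, which sits directly on an atom that loses a bond. In the cyclopropyl member that group is a saturated three-membered carbon ring. In the 4-pyridyl member it is a pyridine ring, joined through the carbon opposite the nitrogen. Each product is an open-chain methyl ketone with C7 as its carbonyl carbon, and its trans C5-C1 double bond keeps the varied group on C1.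

The numbers compared are electronic energies in the gas phase; the energies at both levels rest on the geometries optimised at B3LYP-D3(BJ)/def2-SVP; gaps of 1.0 kcal/mol or less are left uncalled; a barrier means, for both members, the height above the reactant at its lowest located minimum.

The barriers at B3LYP-D3(BJ)/def2-SVP are 19.8 kcal/mol for the cyclopropyl member and 19.9 kcal/mol for the 4-pyridyl member; the gap, 0.1 kcal/mol, is too close to call.

The cyclopropyl member comes to a barrier of 22.5 kcal/mol at ωB97M-V/def2-TZVP, the 4-pyridyl member to one of 23.8 kcal/mol; between the two lies a gap of 1.3 kcal/mol, the cyclopropyl member being the lower.

With the change of level the cyclopropyl member's barrier moves by +2.7 kcal/mol and the 4-pyridyl member's by +3.9 kcal/mol; the 4-pyridyl member's barrier less the cyclopropyl member's makes a gap of +0.1 kcal/mol before the change and of +1.3 kcal/mol after, a move of 1.2 kcal/mol.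

For the 368 pairs counted in this class, which 264 reactions make up, the sizes of the moves have these medians: 3.5 kcal/mol for a barrier, 0.3 kcal/mol for a gap; for eight of ten gaps the move is 1.5 kcal/mol or less; among the 296 pairs with a called gap at B3LYP-D3(BJ)/def2-SVP the order is the same at ωB97M-V/def2-TZVP for 279, the other way round for none and too close to call for 17; this pair is one of those counted.

Where a further pair of the class comes in, the gap at B3LYP-D3(BJ)/def2-SVP carries over to ωB97M-V/def2-TZVP as it is, within 1.5 kcal/mol in eight cases of ten; a single barrier is another matter: its median move, 3.5 kcal/mol, is at least twice the gap's, 0.3 kcal/mol; none of these numbers says how accurate either level is.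

Worked on this pair: a move of 1.2 kcal/mol, within the 1.5 kcal/mol that eight of ten keep; and an order that cannot be called at B3LYP-D3(BJ)/def2-SVP is called at ωB97M-V/def2-TZVP: the lower barrier is the cyclopropyl member's.

How often such an estimate holds was counted on some computed cases of the class; for further cases it may hold less often.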